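Start with what sits at the reacting atoms in `[CH:3]#[N+:8][CH2-:4].CCC[C:6]1=[CH:9]CCC1>>CCC[C@:6]12CCC[C@H:9]1[CH:3]=[N:8][CH2:4]2`. The step drawn here, read from left to right, is a 1,3-dipolar cycloaddition of a nitrile ylide to an alkene. The ylide `[CH:3]#[N+:8][CH2-:4]` is a chain of three heavy atoms, with N8 in the middle carrying the formal plus charge. C3 at one end bears one hydrogen and is triple-bonded to N8; C4 at the other end is a methylene carbon with the formal minus charge. The alkene `CCC[C:6]1=[CH:9]CCC1` is a cyclopentene with a trisubstituted double bond between C6 and C9. C6 carries the propyl group and a ring methylene; C9 carries one hydrogen and the other ring methylene. Two bonds form: C3-C9 at the hydrogen-bearing alkene carbon and C4-C6 at the propyl-bearing one. C9-C6 drops to a single bond. The product `CCC[C@:6]12CCC[C@H:9]1[CH:3]=[N:8][CH2:4]2` is a bicycle of two fused five-membered rings. The new ring runs through C3, N8, C4, C6 and C9, with a double bond between C3 and N8. C6 is now a quaternary carbon bonded to C4, and C9 is a tertiary carbon bonded to C3. Geometries from B3LYP-D3(BJ)/def2-SVP; on them electronic energies in the gas phase, barriers from the separated molecules. Between B3LYP-D3(BJ)/def2-SVP and B3LYP-D3(BJ)/def2-TZVP this step's barrier moves by +2.0 kcal/mol: from 7.5 kcal/mol to 9.5 kcal/mol. That move has a median of +1.9 kcal/mol in its class (250 steps computed alike) and runs from +1.4 kcal/mol to +2.6 kcal/mol in eight of ten: this step lies inside that span. What to allow for on a next step of this class computed alike: 0.7 kcal/mol around the barrier at B3LYP-D3(BJ)/def2-SVP with the class's median added, as in eight of ten or more of these steps. The bare distance between this step's two barriers is 2.0 kcal/mol; after the median is added the sum, 9.4 kcal/mol, stands 0.1 kcal/mol away, within the allowance. This step is not among the 250 steps counted.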